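One bond has to be made and one has to be broken in `COC[N+:6]([BH3-:1])=[C:5](C)C>>COC[N:6]([BH2:1])[CH:5](C)C`: H1-C5 forms and B1-H1 breaks. The step drawn here, read from left to right, is a hydride shift from boron to carbon in the Lewis adduct of a borane and an imine. The step starts from the Lewis adduct of the borane and the imine, and the B-N bond stays; the saddle point and the path are computed here for that adduct alone, in the gas phase.

The two sides of the drawing can be read atom by atom. On the left, B1 carries three hydrogens, one of them H1, and a formal negative charge. N6 carries a formal positive charge and is joined to C5 by a double bond. C5 has three neighbours: N6 and two methyl groups, and no hydrogen stands on it. N6 also bears a methoxymethyl group, whose bonds are drawn alike on both sides.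

On the right, B1 has two hydrogens and no formal charge, and N6 has no formal charge either. C5 now has four neighbours: N6, the two methyl groups and the former H1. C5-N6 drops to a single bond. H1 thus moves from B1 to C5, two atoms that are both bonded to N6.

The drawing names the atoms and carries no energy, so the numbers have to come from the calculation. The level is B3LYP-D3(BJ)/def2-SVP in the gas phase, the energies are given in electronic energy and a barrier is counted from the minimum at the reactant end of the path, unless something else is named. The bond orders are of Wiberg's kind, in the IAO basis. Three things remain open: the place of the transition state on the path, its height, and how far the two bonds have moved there.

Where does the transition state lie? The transition state lies at 19% of the stretch of the path in which the bonds change. The atoms to watch at that place are H1, C5 and B1: 19% of the way along the stretch of the path in which the bonds change, the electronic energy at B3LYP-D3(BJ)/def2-SVP in the gas phase lies 25.8 kcal/mol above the minimum at the reactant end of the path; H1-C5 measures 1.91 Å (bond order 0.12), B1-H1 measures 1.26 Å (0.78).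

How high is the climb to that saddle point? The calculation gives a barrier of 25.8 kcal/mol at B3LYP-D3(BJ)/def2-SVP in the gas phase, in electronic energy, above the minimum at the reactant end of the path. Beside it stands a barrier of 24.3 kcal/mol at ωB97M-V/def2-TZVP//B3LYP-D3(BJ)/def2-SVP in the gas phase, in electronic energy, above the minimum at the reactant end of the path.

How far have the forming and the breaking bond moved at the transition state? The two forming and breaking bonds have made 16% of their change in bond order at the transition state, on average: by that measure (under 40% early, over 60% late) it is early; where it lies on the way, in per cent of the stretch, is another measure.

Along the path the bonds change in one stage. Then look again at H1-C5 and B1-H1, the two bonds named at the outset: 98% of the way along the stretch of the path in which the bonds change, the electronic energy at B3LYP-D3(BJ)/def2-SVP in the gas phase lies 6.1 kcal/mol above the minimum at the reactant end of the path; H1-C5 measures 1.12 Å (bond order 0.87), B1-H1 measures 1.98 Å (0.04).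

From the point at 98% of that stretch the energy has 31.2 kcal/mol yet to fall to the minimum at the product end of the path. The step has a reaction energy of -25.1 kcal/mol at B3LYP-D3(BJ)/def2-SVP in the gas phase, in electronic energy, between the minima at the two ends of the path.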